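`Clc1ccccc1[C:2]([CH:8]=[C:9]=[O:6])=[O:10].CO[C:4]#[CH:5]`

Bonds to make and break, noted for later: O10-C4 and C9-C5 are the two that form, and none breaks, in `Clc1ccccc1[C:2]([CH:8]=[C:9]=[O:6])=[O:10].CO[C:4]#[CH:5]>>CO[c:4]1[o:10][c:2](-c2ccccc2Cl)[cH:8][c:9](=[O:6])[cH:5]1`. As drawn, from left to right, this step is a [4+2] cycloaddition of an alpha-oxoketene with an alkyne to a 4H-pyran-4-one.

Left side, the alpha-oxoketene. C2 is a ketone carbon, double-bonded to O10, and it carries a phenyl ring with a chlorine on the ring carbon next to the point of attachment. C2 is singly bonded to C8, which bears one hydrogen. C8 is double-bonded to C9, and C9 also has a double bond to O6, which makes up the ketene unit. The other molecule on the left is the alkyne: C4 and C5 share a triple bond, C4 bears a methoxy group through its oxygen, and C5 bears one hydrogen.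

Right side, one molecule: a six-membered ring of C4, O10, C2, C8, C9 and C5. O10 is now the ring oxygen, bridging C2 and C4, and C5 is the ring neighbour of C9. C2-O10 drops to a single bond. C2-C8 rises to a double bond. C8-C9 drops to a single bond. C4-C5, triple in the alkyne, is double in the ring. O6 stands outside the ring as the carbonyl oxygen on C9, and the hydrogens on C5 and C8 flank that carbonyl carbon. The two ring carbons next to O10 each hold a substituent, the chlorinated phenyl ring on C2 and the methoxy group on C4, which makes C4 a carbon with two oxygens on it.

Only the level of the energy changes: the geometries are those of B3LYP-D3(BJ)/def2-SVP; by reaction energy is meant the difference between the separate, relaxed molecules of the two sides; electronic energies in the gas phase are used throughout. This step's reaction energy is -69.4 kcal/mol at B3LYP/def2-SVP and -75.5 kcal/mol at B3LYP-D3(BJ)/def2-SVP, a shift of -6.1 kcal/mol. Among the 277 steps counted for this class, the median shift is -6.0 kcal/mol, with eight of ten between -7.2 kcal/mol and -4.8 kcal/mol; this step, one of those counted, lies inside that span. As to a further step of the class, its reaction energy at B3LYP/def2-SVP less 6.0 kcal/mol stands for the one at B3LYP-D3(BJ)/def2-SVP, give or take 1.2 kcal/mol, that span's farthest reach from its median; it is the shift's spread that the margin measures: how near either level comes to the true value is another matter. Applied to this step, the rule turns -69.4 kcal/mol into -75.4 kcal/mol (less 6.0 kcal/mol); the value computed at B3LYP-D3(BJ)/def2-SVP is -75.5 kcal/mol; 0.1 kcal/mol apart, inside the margin.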